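`N[O:7][C:1](=O)C[C:8](=O)[CH:9]=O>>O=[C:1]1C[C:8]1=O.N[O:7][CH:9]=O` As drawn, the reactant is an open chain: an aminooxy ester at one end, a methylene group in the middle, then a ketone carbonyl bonded directly to an aldehyde group. The products are a three-membered ring bearing two carbonyl groups and the aminooxy ester of formic acid. The bonds C1-C8 and C9-O7 form; the bonds C8-C9 and C1-O7 break. In the calculation, the product end of the path is one complex in which the product molecules lie side by side.

Atom by atom, the IAO charge, at B3LYP-D3(BJ)/def2-SVP, in e at the reactant end of the path, then at the transition state, then at the product end: C8 0.34, 0.23, 0.32; C9 0.23, 0.30, 0.39; O7 -0.25, -0.28, -0.26; C1 0.52, 0.46, 0.33. C8 is the ketone carbon of the chain, placed between the methylene group and the aldehyde carbon C9, and on the way to the transition state C8 has become more negative by 0.11 e: the largest such shift among the labelled atoms.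

The Wiberg bond orders (IAO basis, at B3LYP-D3(BJ)/def2-SVP) of the bonds that change, again at the reactant end of the path, the transition state and the product end: C1-C8 0.01, 0.37, 0.92; C9-O7 0.00, 0.74, 1.09; C8-C9 0.93, 0.35, 0.00; C1-O7 1.06, 0.27, 0.01. C1 is the ester carbonyl carbon and O7 the oxygen that links it to the amino group; among the bonds that form or break the one furthest along at the transition state is C1-O7, which breaks, at 75% of its change in bond order; the one least far along is C1-C8, which forms, at 40%. A synchronicity of 1 would mean that the bonds that form or break (C1-C8, C9-O7, C8-C9 and C1-O7) have all gone through the same share of their change in bond order at the transition state; it is 0.88. The reacting atoms C1, C8, C9 and O7 make up a ring of four atoms at the transition state. The transition state has a single imaginary frequency of 625i cm-1; of the stretching of the four forming and breaking bonds in that mode C8-C9 makes up the largest share, 41%. Reactant end of the path, transition state, product end: in that order, the sum of the Wiberg orders of the changing bonds that end at one atom: C8 (C1-C8 and C8-C9): 0.94, 0.72, 0.92, the transition state's the lowest of the three. For this exchange of the aminooxy group between the ester carbon and the aldehyde carbon, the computed path has a barrier of 94.3 kcal/mol in electronic energy above the minimum at the reactant end of the path at ωB97M-V/def2-TZVP//B3LYP-D3(BJ)/def2-SVP in the gas phase.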